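`CO[B:4](OC)[CH2:6]/[CH:8]=[CH:9]/c1cccc(F)c1`

Notes to self on this boron step, so I can rebuild it later from the drawing alone. B4 carries two methoxy groups and starts on C6, a methylene end. C6 is joined to C8, and C8 is double-bonded to C9. C9 bears a hydrogen and the aromatic ring, with the fluorine meta to the chain. One molecule stands on each side of the arrow, and no other reagent is drawn: `CO[B:4](OC)[CH2:6]/[CH:8]=[CH:9]/c1cccc(F)c1>>CO[B:4](OC)[C@@H:9](c1cccc(F)c1)[CH:8]=[CH2:6]`.

As drawn, from left to right, this step is a 1,3-borotropic shift of an allylboron compound.

Reading the drawing: B4-C9 forms and B4-C6 breaks. C6-C8 rises to a double bond and C8-C9 drops to a single bond. On the right, C9 holds boron, the ring, a hydrogen and the vinyl group, and C6 is a terminal methylene.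

From the structures alone, the forecaster pictured B4 sliding from C6 to C9 through a single bridged geometry. B4 should bridge the two carbons, with B4-C6 lengthening as B4-C9 shortens. The forecaster reasoned that neither bond change should lead, so that the two would run together in one stage. The forecaster argued that the methoxy groups would give lone-pair density to boron; that should blunt its Lewis acidity and push the barrier up. The forecaster also reasoned that the conjugation between the ring and C8-C9 would be lost once C9 turned tetrahedral. The product should then lie above the reactant, and the transition state should come late, with B4 closer to C9 than to C6.

Now the calculation. What follows is electronic energy at B3LYP-D3(BJ)/def2-SVP in the gas phase wherever nothing else is named, with each barrier counted from the minimum at the reactant end of the path. The bond orders are of Wiberg's kind, in the IAO basis.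

Look at the two bonds on B4: 24% into the stretch of the path in which the bonds change, the electronic energy at B3LYP-D3(BJ)/def2-SVP in the gas phase stands at 31.7 kcal/mol above the minimum at the reactant end of the path; B4-C9 is 2.21 Å long (bond order 0.19), B4-C6 is 1.69 Å long (0.75).

Where does the transition state lie? The transition state lies at 46% of the stretch of the path in which the bonds change. The blind forecast that the transition state would be late does not hold: judged by how far the bond changes have come, the transition state is central.

How high is it? A 42.6 kcal/mol barrier in electronic energy above the minimum at the reactant end of the path at B3LYP-D3(BJ)/def2-SVP in the gas phase is what the calculation gives. Beside it stands a 41.4 kcal/mol barrier in electronic energy above the minimum at the reactant end of the path at ωB97M-V/def2-TZVP//B3LYP-D3(BJ)/def2-SVP in the gas phase. The blind forecast of 30.0 kcal/mol for the barrier in electronic energy above the minimum at the reactant end of the path at B3LYP-D3(BJ)/def2-SVP in the gas phase lies 12.6 kcal/mol under the calculated value.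

And the sequence of the two bonds on B4? B4-C9 reaches half of its change at 47% of the stretch of the path in which the bonds change, and B4-C6 reaches half of its change at 44% of that stretch. B4-C6 and B4-C9 are about equally far along at the transition state. The blind forecast that the two bonds would change together along the path is left without a verdict here. On the shape of the path, the forecast that the path would run in one stage holds: along the path the bonds change in one stage.

Then the same two bonds, B4-C6 and B4-C9: 99% into the stretch of the path in which the bonds change, the electronic energy at B3LYP-D3(BJ)/def2-SVP in the gas phase stands at 21.2 kcal/mol above the minimum at the reactant end of the path; B4-C9 is 1.60 Å long (bond order 0.87), B4-C6 is 2.60 Å long (0.07).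

At 99% of that stretch the path is not yet at its end: the energy there lies 15.5 kcal/mol above the minimum at the product end of the path. The calculation gives a 5.7 kcal/mol reaction energy in electronic energy between the minima at the two ends of the path at B3LYP-D3(BJ)/def2-SVP in the gas phase.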